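`[Pd:5]<-1([c:3]2cc(c(O)c(C(=O)Nc3cc(C)cc(C)n3)c2)Br)([Br:4])(<-[CH:1](=[CH2:2]1)C(=O)OC)<-[P:6](C(C)(C)C)(C(C)(C)C)c1ccccc1-c1ccccc1`

A: Both sides of the step keep the aryl ring with its bromine, hydroxyl and amide, the dimethylpyridine on that amide nitrogen, and the methyl ester on C1.

B: The start is the palladium aryl acrylate complex `[Pd:5]<-1([c:3]2cc(c(O)c(C(=O)Nc3cc(C)cc(C)n3)c2)Br)([Br:4])(<-[CH:1](=[CH2:2]1)C(=O)OC)<-[P:6](C(C)(C)C)(C(C)(C)C)c1ccccc1-c1ccccc1>>[Pd:5]<-1([Br:4])(<-[P:6](C(C)(C)C)(C(C)(C)C)c2c(cccc2)-c2ccccc2)[C@@H:1](C(OC)=O)[CH2:2][c:3]21cc(c(c(c2)Br)O)C(=O)Nc1cc(C)cc(C)n1`, where C1 and C2 are the alkene carbons and C3 is the aryl carbon on Pd5. At the start Pd5 carries a biphenylyl di-tert-butylphosphine and bromide.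

A: The step is the shift of an aryl carbon from palladium to a bound alkene. As drawn, C3-C2 forms, Pd5-C2 breaks, C1-C2 drops to a single bond, Pd5-C1 becomes a sigma bond and Pd5-C3 loosens.

B: A neural network potential named OrbMol v2 supplied the coordinates and energies. At the start C3 stands across Pd5 from Br4, at the end C1 from P6; rearranged forms were left out. The alkene starts near the plane of the other ligands, so no turn from an upright form is in the barrier. At the end C3 still fills a site on Pd5, and the drawing gives this looser hold as an arrow.

A: The forecaster was given the structures, the type of step, the method and a remark on the start, and no number. The forecaster took attack of the aryl group at the unhindered, electrophilic end of the acrylate as the favoured direction, with the metal landing on the carbon stabilised by the ester. It saw little reorganisation ahead of the final slip, and it judged that the phosphorus weakened the alkene's hold on Pd5 and eased insertion. Against this, it reasoned, the bromide left the Pd5-C3 bond fairly strong, and a neutral complex was less electrophilic than a cationic one. It judged that the electron-poor alkene and the bulky phosphine both helped, and it settled on a moderate barrier. It counted the exchange of a carbon-carbon pi bond for a sigma bond as strongly favourable, though the product, formally short of a ligand, gave some of that back, with the biphenyl ring, an agostic contact or the ester carbonyl partly filling the vacant site. For the saddle it pictured a typical cyclic arrangement, with the new bond from C3 to C2 still well short of complete and Pd5-C3 stretched only modestly.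

B: Now the calculation. What does the new carbon bond do?

A: C3-C2 is 2.05 Å at the saddle, against 2.69 Å in the reactant form and 1.53 Å in the product form. For C3-C2 in the transition state the guess, 2.05 Å, equals what was computed.

B: How far has the aryl carbon let go of the metal?

A: Pd5-C3 goes from 2.05 Å in the reactant form to 2.13 Å at the saddle point. The guess for Pd5-C3 at the saddle point, 2.12 Å, was 0.01 Å too short.

B: And the alkene carbons?

A: At the transition state Pd5-C2 stands at 2.39 Å; it is 2.43 Å in the reactant form and 2.75 Å in the product form. In the reactant form C1-C2 is 1.35 Å, at the saddle point 1.41 Å, in the product form 1.52 Å. At the transition state Pd5-C1 is 2.14 Å, in the product form 2.05 Å.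

B: What of the ligands that stay on the metal?

A: Pd5-P6 is 2.39 Å at the saddle, against 2.35 Å in the reactant form and 2.46 Å in the product form. In the reactant form Pd5-Br4 is 2.54 Å, at the transition state 2.49 Å, in the product form 2.43 Å.

B: That leaves the energies. OrbMol v2 imitates ωB97M-V/def2-TZVPD, and a small network taught at this level on similar steps corrected its electronic energies.

A: Here is the profile, then. Barriers are counted from the first minimum, as gas-phase electronic energy. The path crosses a saddle point 7.2 kcal/mol above the start. The path was followed from a single initial conformer. The guess of 14.0 kcal/mol for the barrier proved 6.8 kcal/mol too high.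

B: Where does the path end?

A: Counted from the start, the final form is 17.3 kcal/mol lower. The product form then sits behind an activation barrier of 24.5 kcal/mol for the way back. On the end minus the start the forecaster gave -15.0 kcal/mol, which is 2.3 kcal/mol too high.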